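`Clc1ccccc1[CH2:5][C:7][Cl:9]`

Two bonds define this case: H5-C7 has to form and H5-C5 has to break. H5 passes between two neighbouring carbon atoms, C5 and C7, and these two stay joined on both sides of the drawing. The reaction as drawn is `Clc1ccccc1[CH2:5][C:7][Cl:9]>>Clc1ccccc1/[CH:5]=[CH:7]\[Cl:9]`.

As drawn, from left to right, this step is a 1,2-shift of hydrogen in a singlet carbene.

The structures can be read with no energy in hand. In the reactant, C7 is bound to two atoms alone, C5 and Cl9, and carries no hydrogen. C5 is its neighbour: it bears H5, a second hydrogen and the chlorophenyl ring, and a single bond joins it to C7. In the drawn product, C7 bears the former H5 and Cl9, while C5 keeps the second hydrogen and the ring. C5-C7 rises to a double bond. The ring and its chlorine are drawn alike on both sides, and no bond of theirs stands among those that form or break. Of all the atoms, H5 is the one that changes its partner.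

The drawing fixes where H5 starts and where it arrives. It leaves two matters open: where the transition state stands on this passage, and how high it lies.

For the numbers that come next, the level is B3LYP-D3(BJ)/def2-SVP in the gas phase and the energies are given in electronic energy, unless something else is named; a barrier is counted from the minimum at the reactant end of the path. Throughout, by bond order is meant the Wiberg bond order in the IAO basis.

Where on the passage of H5 from C5 to C7 does the transition state lie? The transition state comes at 52% of the stretch of the path in which the bonds change. And how far have the bond changes come there? Judged by how far the bond changes have come at the transition state, 45% on average (under 40% early, over 60% late), the transition state is central; the per cent of the stretch says where it lies on the way, which is another measure. The atoms to read at that point are H5, C5 and C7. 52% into the stretch of the path in which the bonds change, the electronic energy at B3LYP-D3(BJ)/def2-SVP in the gas phase stands at 11.5 kcal/mol above the minimum at the reactant end of the path; H5-C7 is 1.33 Å long (bond order 0.43), H5-C5 is 1.30 Å long (0.46).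

How high is the barrier that H5 has to cross on this passage? The calculation gives a barrier of 11.5 kcal/mol in electronic energy above the minimum at the reactant end of the path at B3LYP-D3(BJ)/def2-SVP in the gas phase. Beside it stands a barrier of 11.1 kcal/mol in electronic energy above the minimum at the reactant end of the path at ωB97M-V/def2-TZVP//B3LYP-D3(BJ)/def2-SVP in the gas phase. The path has a single stage.

The bonds to look at are H5-C7 and H5-C5. What do they look like on the far side of the saddle point, and where does the energy stand there? 94% into the stretch of the path in which the bonds change, the electronic energy at B3LYP-D3(BJ)/def2-SVP in the gas phase stands at 14.5 kcal/mol below the minimum at the reactant end of the path; H5-C7 is 1.14 Å long (bond order 0.87), H5-C5 is 1.72 Å long (0.06).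

The point at 94% of that stretch is not the path's end: its energy stands 45.1 kcal/mol above the minimum at the product end of the path. The step has a reaction energy in electronic energy between the minima at the two ends of the path at B3LYP-D3(BJ)/def2-SVP in the gas phase that comes to -59.6 kcal/mol.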